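`Cl[C:4]#[N+:9][O-:7].CC(=O)O[C:2]1=[CH:5]CCCC1`

Two bonds have to be made here, C4-C5 and O7-C2, and none has to be broken outright. The first partner is `Cl[C:4]#[N+:9][O-:7]`, a short chain in which C4 carries the chlorine, N9 sits in the middle with the positive formal charge, and O7 at the end has the negative one. The second partner is `CC(=O)O[C:2]1=[CH:5]CCCC1`, a six-membered carbon ring with one double bond, C5-C2, where C2 carries the acetoxy group and C5 a hydrogen. In the product `CC(=O)O[C@:2]12CCCC[C@H:5]1[C:4](Cl)=[N:9][O:7]2` the chain has been stitched across that double bond. C4-N9 drops to a double bond. C5-C2 drops to a single bond. C2 is joined to O7 and C5 to C4, so a new five-membered ring stands fused to the old six-membered one, with the acetoxy group on the ring junction.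

At the saddle point the reacting atoms C4, N9, O7, C2 and C5 form a ring of five atoms. That saddle point, and the minima on both sides of it, were optimised at B3LYP-D3(BJ)/def2-SVP in the gas phase; every other level named below is a single point on those geometries.

What I want to know as somebody who reads such a barrier in a paper is this: how high is it, and how much does the number depend on the level that stands beside it? One convention comes before any energy: unless something else is named, an energy here is an electronic energy at B3LYP-D3(BJ)/def2-SVP in the gas phase, and a barrier is counted from the separated molecules.

The shifts come ahead of the barriers, taken level by level. With the related level that has another basis set, set against B3LYP-D3(BJ)/def2-SVP, B3LYP/6-31G(d)//B3LYP-D3(BJ)/def2-SVP raises the barrier, counted from the separated molecules, by 7.8 kcal/mol, both in electronic energy in the gas phase (this shift includes the effect of dropping the dispersion correction). Turning to the next name, set against B3LYP-D3(BJ)/def2-SVP, M06-2X/6-311+G(d,p)//B3LYP-D3(BJ)/def2-SVP raises the barrier, counted from the separated molecules, by 5.3 kcal/mol, both in electronic energy in the gas phase. For the remaining level, set against B3LYP-D3(BJ)/def2-SVP, PBE0-D3(BJ)/def2-TZVP//B3LYP-D3(BJ)/def2-SVP raises the barrier, counted from the separated molecules, by 4.9 kcal/mol, both in electronic energy in the gas phase.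

Now the barriers themselves, in the same order of levels. The geometry's own level has a barrier in electronic energy above the separated molecules at B3LYP-D3(BJ)/def2-SVP in the gas phase that comes to 3.5 kcal/mol. The second level yields a barrier in electronic energy above the separated molecules at B3LYP/6-31G(d)//B3LYP-D3(BJ)/def2-SVP in the gas phase that comes to 11.2 kcal/mol. The third calculation finds a barrier in electronic energy above the separated molecules at M06-2X/6-311+G(d,p)//B3LYP-D3(BJ)/def2-SVP in the gas phase that comes to 8.7 kcal/mol. The fourth comes out with a barrier in electronic energy above the separated molecules at PBE0-D3(BJ)/def2-TZVP//B3LYP-D3(BJ)/def2-SVP in the gas phase that comes to 8.4 kcal/mol.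

What does closing the ring release, level by level? The computed answers, again in the same order, begin with a reaction energy of -57.7 kcal/mol in electronic energy between the separate, relaxed molecules of the two sides at B3LYP-D3(BJ)/def2-SVP in the gas phase. Next stands a reaction energy of -53.6 kcal/mol in electronic energy between the separate, relaxed molecules of the two sides at B3LYP/6-31G(d)//B3LYP-D3(BJ)/def2-SVP in the gas phase. Then comes a reaction energy of -65.7 kcal/mol in electronic energy between the separate, relaxed molecules of the two sides at M06-2X/6-311+G(d,p)//B3LYP-D3(BJ)/def2-SVP in the gas phase. The list closes with a reaction energy of -60.4 kcal/mol in electronic energy between the separate, relaxed molecules of the two sides at PBE0-D3(BJ)/def2-TZVP//B3LYP-D3(BJ)/def2-SVP in the gas phase.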